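`O=[N+]([O-])c1cccc([C@H:10]2[CH:4]=[CH:5][CH2:11][CH:1]=[CH:7]2)c1`

A nitrophenyl group and the hydrogen H10 sit on C10, and the hydrogen H11 and one further hydrogen sit on C11, in the labelled reaction `O=[N+]([O-])c1cccc([C@H:10]2[CH:4]=[CH:5][CH2:11][CH:1]=[CH:7]2)c1>>O=[N+]([O-])c1cccc(-[c:10]2[cH:4][cH:5][cH:11][cH:1][cH:7]2)c1.[H][H]`. As drawn, from left to right, this step is a loss of dihydrogen from a cyclohexa-1,4-diene to an arene. The reactant, `O=[N+]([O-])c1cccc([CH:10]2[CH:4]=[CH:5][CH2:11][CH:1]=[CH:7]2)c1`, holds a six-membered carbon ring that runs from C10 through C4, C5, C11, C1 and C7 and back to C10. C4-C5 and C1-C7 are the two double bonds as drawn, and C4, C5, C1 and C7 each carry one hydrogen. C10 and C11 are the two saturated ring carbons, and each stands between the two double bonds, with one alkene carbon on either side. The substituent on C10 is a benzene ring joined through one of its carbons, and its nitro group stands meta to that link. The nitrogen of the nitro group carries a formal positive charge and one of its oxygens a formal negative charge, and neither atom is bonded to a reacting atom. No further substituent stands on the six-membered ring. Two bonds to hydrogen break in this step: H10-C10 and C11-H11. One bond forms, H10-H11, and it makes the dihydrogen molecule `[H][H]`. Every carbon-carbon link of the six-membered ring stays in place, and what changes there is bond order. C10-C4, C10-C7, C5-C11 and C11-C1, single as drawn, gain double-bond character. C4-C5 and C1-C7, double as drawn, become ring bonds of an arene. The product, `O=[N+]([O-])c1cccc(-[c:10]2[cH:4][cH:5][cH:11][cH:1][cH:7]2)c1`, has a new benzene ring: C10 now bears the nitrophenyl group and no hydrogen, and C11 bears one hydrogen. B3LYP-D3(BJ)/def2-SVP for energies, geometries and harmonic frequencies alike, an ideal gas at 298.15 K and 1 atm; in this class one molecule passes through the saddle point, and barriers count from the reactant at its lowest located minimum. Added here are the changes in zero-point energy and thermal enthalpy and the entropy term, which is minus the temperature times the change in entropy. 45.4 kcal/mol in electronic energy, 41.3 kcal/mol in free energy: a correction of -4.1 kcal/mol. 74 reactions of the class are counted: their median correction is -4.0 kcal/mol, and four of five run from -4.3 kcal/mol to -3.5 kcal/mol; here it lies inside that range. What to try on a further reaction of the class: take off 4.0 kcal/mol, allow a margin of 0.5 kcal/mol; at least four cases in five stayed inside that. Here: 45.4 kcal/mol less 4.0 kcal/mol leaves 41.4 kcal/mol, against 41.3 kcal/mol computed: 0.1 kcal/mol apart, inside the margin.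

How often such an estimate holds was counted on some computed cases of the class; for further cases it may hold less often.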